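In which ring of atoms do the bonds change when `C=C[N:8]=[N+:1]=[N-:4].NC(=O)[CH:7]=[CH2:6]>>C=C[N:8]1[N:1]=[N:4][CH2:6][C@@H:7]1C(N)=O` is read from left to right, and what does each molecule bring to it?

The bonds change in a ring of five reacting atoms at the saddle point, and that ring runs N8, N1, N4, C6, C7 and back to N8.

The step drawn here, read from left to right, is a 1,3-dipolar cycloaddition of an azide to an alkene.

Take the azide first, `C=C[N:8]=[N+:1]=[N-:4]`, a chain of three nitrogen atoms. N8 carries a vinyl group, whose two carbons are drawn unchanged on both sides of the arrow. N8 is joined by a double bond to N1, the middle nitrogen, which bears a formal plus charge. N1 is joined by a double bond to N4, the terminal nitrogen, which bears a formal minus charge. The molecule as a whole is neutral.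

The alkene is acrylamide, `[CH2:6]=[CH:7]C(N)=O`. Its carbon-carbon double bond joins C7 to C6. C7 carries one hydrogen and the primary amide group, whose carbonyl carbon holds an oxygen and an amino group. C6 is a methylene end with two hydrogens. The amide group stands on C7 alone, so the two alkene carbons differ as drawn, and the drawing pairs C7 with N8 and C6 with N4.

Two new bonds form. N8-C7 forms between the vinyl-bearing nitrogen and the amide-bearing carbon. N4-C6 forms between the terminal nitrogen and the methylene carbon. N8-N1 drops to a single bond, and C7-C6 drops to a single bond. N1-N4 is drawn as a double bond on both sides of the arrow.

What is new in `C=C[N:8]1[N:1]=[N:4][CH2:6][C@@H:7]1C(N)=O` is a neutral ring of three nitrogens and two carbons, with no formal charges: N8 bears the vinyl group, C7 bears the amide group and one hydrogen as a stereocentre, and C6 is a ring methylene bonded to N4.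

Counted from the separated molecules; in this class two molecules meet at the saddle point; all at B3LYP-D3(BJ)/def2-SVP, geometries and harmonic frequencies too, as ideal gases at 298.15 K and 1 atm each. Added here are the changes in zero-point energy and thermal enthalpy and the entropy term, which is minus the temperature times the change in entropy. This reaction's barrier: 12.2 kcal/mol in electronic energy, 25.8 kcal/mol in free energy; the correction is +13.6 kcal/mol. By itself the entropy term is +13.1 kcal/mol: two molecules that moved freely are one unit at the saddle point, and that motion is now vibration. Over 470 counted reactions of the class: a median of +13.9 kcal/mol, +12.9 kcal/mol to +15.1 kcal/mol for four in five; here it lies inside that range. Adding 13.9 kcal/mol to the electronic barrier of each of these reactions gave the one in free energy to within 1.2 kcal/mol in at least four cases in five: the margin to keep. This reaction's own sum, 26.1 kcal/mol, misses the computed 25.8 kcal/mol by 0.3 kcal/mol: inside the margin.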